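`COC[N:1]=[N+:8]=[N-:6].COC[CH:4]=[CH2:5]>>COC[N:1]1[N:8]=[N:6][C@H:4](COC)[CH2:5]1`

`CC(C)(C)[N:1]=[N+:8]=[N-:6].COC[CH:4]=[CH2:5]>>COC[C@H:4]1[N:6]=[N:8][N:1](C(C)(C)C)[CH2:5]1`

Taken from left to right as drawn, each of the two reactions is a 1,3-dipolar cycloaddition of an azide to an alkene.

Same in both members: the left-hand side is an azide, a chain N1, N8, N6, plus an alkene with C4-C5 as its double bond and a methoxymethyl group on C4. That group on C4 belongs to the alkene and stands in both members; note to self, keep it apart from the group on N1. On the left, N8 carries a formal plus charge and N6 a formal minus charge. The right-hand side is one uncharged molecule, a ring of five atoms running N1, N8, N6, C4, C5. New on the right are N1-C5 and N6-C4, so two bonds form, one at each end of the azide chain. No bond between labelled atoms is gone: C4-C5 drops to a single bond, and N1-N8 drops to a single bond. The one changed group sits directly on N1, an atom whose bonds change. The methoxymethyl member has a methoxymethyl group there, attached through its methylene carbon; the tert-butyl member has a tert-butyl group, attached through its central carbon. On the left, N1 is the end of the azide chain; on the right, it is the ring atom bonded to N8 and C5.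

The same structures, those optimised in the gas phase, are used in both media; both reaction energies are defined alike: the difference between the separate, relaxed molecules of the two sides, with the left-hand side subtracted; which member has the lower, that is the more negative, reaction energy is said only for differences above 1.0 kcal/mol; what is compared throughout is the electronic reaction energy at B3LYP-D3(BJ)/def2-SVP.

For the reaction energy in the gas phase the calculation returns -33.9 kcal/mol for the methoxymethyl member and -28.3 kcal/mol for the tert-butyl member; the two differ by 5.6 kcal/mol, with the methoxymethyl member the lower.

In a conductor-like polarizable continuum model of toluene the methoxymethyl member shows a reaction energy of -34.4 kcal/mol, the tert-butyl member one of -28.7 kcal/mol; the methoxymethyl member's reaction energy is the lower of the two, by 5.7 kcal/mol.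

The difference, the tert-butyl member's reaction energy less the methoxymethyl member's, is itself a reaction energy: that of a formal exchange, the tert-butyl member's reaction run forwards and the methoxymethyl member's run backwards.

Putting the conductor-like model of toluene in place of the gas phase shifts the methoxymethyl member's reaction energy by -0.5 kcal/mol and the tert-butyl member's by -0.4 kcal/mol; with its sign, the difference is +5.6 kcal/mol before and +5.7 kcal/mol after the change, 0.1 kcal/mol apart.

In this class, where 837 pairs of 758 reactions are counted, the median shift of a reaction energy is 0.5 kcal/mol in size, the median change of a difference 0.3 kcal/mol; eight in ten differences change by 0.7 kcal/mol or less; a lower member can be named in the gas phase in 574 pairs: in the conductor-like model of toluene the same member is lower in 541, the other in none, and the call is too close in 33; this pair is one of the pairs counted for the class.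

Given a further pair from this class, take the difference as it stands in the gas phase and use that value in the conductor-like model of toluene: eight pairs out of ten stay within 0.7 kcal/mol; of the 574 ranked pairs the ranking survives in 541; a difference changes by 0.3 kcal/mol in the median, a reaction energy on its own shifts by 0.5 kcal/mol: more, though not twice as much; what is measured is the change of medium, not the error of the continuum model.

In this pair the difference changes by 0.1 kcal/mol, within the rule's 0.7 kcal/mol; the methoxymethyl member stays the lower member, in the gas phase and in the conductor-like model of toluene.

How often such an estimate holds was counted on some computed cases of the class; for further cases it may hold less often.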